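The ring of atoms in which the bonds change has four members at the saddle point, and the reaction as drawn names all but the moving hydrogen: `O=[C:6](O)[CH3:8].CC1CC1(O)[OH:4]>>CC1CC1(O)[O:4][C:6](=O)O.[CH4:8]`. This step is classed by the bonds that change in it: a carbon-hydrogen bond forms, a carbon-oxygen bond forms, a carbon-carbon bond breaks and a hydrogen-oxygen bond breaks; the other members are steps that start from two molecules, taken from a public data set and computed anew, that share this pattern. Membership goes by the changing bonds and by which of them share an atom, not by what else the molecules bear; the largest member has 10 non-hydrogen atoms. Around that ring the atoms run O4, H4, C8, C6 and back to O4.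

One molecule, `[CH3:8][C:6](=O)O`, is acetic acid, and every reacting carbon sits in it. C6 is its carboxyl carbon: it bears a doubly bonded oxygen, a hydroxyl group and the methyl carbon C8, and it carries no hydrogen. C8 bears three hydrogens and is bonded to C6 as its one carbon neighbour.

The other molecule, `CC1CC1(O)[OH:4]`, is a cyclopropane and a geminal diol. One carbon of the three-membered ring carries two hydroxyl groups, a neighbouring ring carbon carries a methyl group, and the remaining ring carbon is a methylene. O4 is the oxygen of one of the two hydroxyl groups, bonded to that ring carbon, and H4 is its hydrogen. Both molecules are neutral, with no formal charge on any atom.

The C8-C6 bond breaks, and the O4-H4 bond breaks. H4-C8 forms, and O4-C6 forms. What is new in `CC1CC1(O)[O:4][C:6](=O)O` is the link through O4: C6 now bears O4, its doubly bonded oxygen and its hydroxyl group, which makes it a monoester of carbonic acid, and O4 bears C6 where it bore H4. The other product, `[CH4:8]`, is methane, with H4 as the fourth hydrogen on C8.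

The two barriers are taken from the separated molecules; one level serves throughout, B3LYP-D3(BJ)/def2-SVP, for geometries and harmonic frequencies too; free energies are for ideal gases at 1 atm each, 298.15 K; in this class two molecules meet at the saddle point. Zero-point energy, thermal enthalpy and entropy all change on the way up; the first two changes, and minus the temperature times the third, make the electronic barrier a free energy of activation. +9.1 kcal/mol: that is the correction of this step, whose barrier is 70.8 kcal/mol in electronic energy and 79.9 kcal/mol in free energy. Taken alone the entropy term amounts to +12.7 kcal/mol; joining two freely moving molecules into one unit at the saddle point trades translation and rotation for vibration. Over 66 counted steps of the class: a median correction of +7.8 kcal/mol, +6.5 kcal/mol to +9.8 kcal/mol for four in five; this step's correction lies inside that range. An estimate for a further step of the class: its electronic barrier and 7.8 kcal/mol on top, give or take 2.0 kcal/mol; at least four counted steps in five bear that out. For this step the sum is 78.6 kcal/mol, the computed barrier 79.9 kcal/mol: a gap of 1.3 kcal/mol, inside the margin.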